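`COC(=O)[C@:6]12[C@H](C)[C@@H](C(F)(F)F)[C@H:2]([CH:4]=[CH:1]1)[O:3][C:5]2=O`

Groups on the reacting atoms first. C6 carries the methyl ester group, and its ring neighbour on the saturated side bears a methyl group. C2 carries one hydrogen, and its neighbour on that same side bears a trifluoromethyl group. C5 is a lactone carbonyl carbon, bonded to C6 and to the ring oxygen O3. C1 and C4 each carry one hydrogen. The step as drawn: `COC(=O)[C@:6]12[C@H](C)[C@@H](C(F)(F)F)[C@H:2]([CH:4]=[CH:1]1)[O:3][C:5]2=O>>COC(=O)[C:6]1=[CH:1][CH:4]=[CH:2][C@H](C(F)(F)F)[C@H]1C.O=[C:5]=[O:3]`. As drawn, from left to right, this step is a retro-Diels-Alder loss of carbon dioxide from the bicyclic adduct of a 2-pyrone and an alkene.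

Left side, `COC(=O)[C@:6]12[CH:1]=[CH:4][C@H:2]([O:3][C:5]1=O)[C@H](C(F)(F)F)[C@H]2C`: C6 and C2 are the bridgeheads, linked by three bridges of two atoms each: C1 and C4 with their double bond, C5 and O3 as the lactone, and the two saturated carbons holding the methyl and trifluoromethyl groups. On the right, `COC(=O)C1=CC=C[C@H](C(F)(F)F)[C@H]1C` is a six-membered all-carbon ring. Beside it stands `O=[C:5]=[O:3]`, made of C5, O3 and the old carbonyl oxygen.

Two bonds break, C6-C5 and C2-O3. No bond forms between atoms that were apart in the reactant. O3-C5 rises to a double bond. C6-C1 rises to a double bond and C4-C2 rises to a double bond, while C1-C4 drops to a single bond. C6 has four carbon neighbours on the left and three on the right: the ester carbon, C1 and the methyl-bearing carbon. C2 has O3 on the left; on the right its neighbours are C4, the trifluoromethyl-bearing carbon and its hydrogen. C6 and C2 are drawn as stereocentres on the left and are alkene carbons on the right.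

Only the level of the energy changes: the geometries are those of B3LYP-D3(BJ)/def2-SVP; each reaction energy is taken between the separate, relaxed molecules of the two sides; the comparison is of electronic energies in the gas phase. This step's reaction energy is -9.6 kcal/mol at M06-2X/def2-TZVP and -7.1 kcal/mol at ωB97M-V/def2-TZVP: a shift of +2.5 kcal/mol. Within the class, over 384 counted steps, the median shift is +1.8 kcal/mol, with eight of ten between +1.4 kcal/mol and +2.4 kcal/mol; this step is among those counted and lies over that span. As to a further step of the class, its reaction energy at M06-2X/def2-TZVP plus 1.8 kcal/mol stands for the one at ωB97M-V/def2-TZVP, with a margin of 0.6 kcal/mol, as far as that span reaches from the median; the margin is on the shift between the two levels alone, not on how accurate either level is. Worked on this step, -9.6 kcal/mol plus 1.8 kcal/mol makes -7.8 kcal/mol; at ωB97M-V/def2-TZVP the calculation gives -7.1 kcal/mol; the difference, 0.7 kcal/mol, is outside the margin.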